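How close can one get to this step's barrier and transition state from the structures alone?

Let us take it slowly, and begin with what the forecaster had in hand: the structures, the bonds that change, the level, the medium and what was asked. It had no number of the calculation. The step in front of it was this: `C[C@H:6]([CH2:9]CC(F)F)[N+:8](C)(C)[O-:7]>>C/[CH:6]=[CH:9]\CC(F)F.C[N:8](C)[OH:7]`.

The step drawn here, read from left to right, is a Cope elimination.

Read the left side atom by atom. N8 carries a formal positive charge and two methyl groups, and O7 sits on it with a formal negative charge. N8 is bonded to C6, which also bears a methyl group. C9 is the neighbour of C6, it bears H9, and its chain ends in a carbon with two fluorine atoms. The drawing says what must change: H9-O7 forms, H9-C9 breaks, C6-N8 breaks, and C9-C6 rises to a double bond. That leaves the alkene `C/C=C\CC(F)F` and the second product `CN(C)O`.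

From there the forecaster reasoned that O7 would take H9 from C9 in the same motion that frees N8 from C6. It expected no charged intermediate on the way. The forecaster argued that the barrier should come mostly from holding the atoms in a small planar ring and from stretching the carbon-nitrogen bond before the new double bond had formed. The forecaster thought that the fluorine atoms should acidify H9 only mildly and lower the barrier slightly. It assumed that entropy would contribute little because the step would be unimolecular. From these costs it guessed one value for the barrier. For the geometry, it expected C6-N8 to be clearly stretched yet still present. It pictured H9 roughly midway between C9 and O7, and it guessed a length for H9-O7 to match. The forecaster concluded that partly broken and partly formed bonds should put the transition state in the middle of the path.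

Now to the calculation, one item after the other. The setting, unless another is named: free energy (harmonic, 1 atm), ωB97M-V/def2-TZVP//B3LYP-D3(BJ)/def2-SVP, the gas phase, with a barrier measured from the reactant at its lowest located minimum.

The calculation finds a 23.0 kcal/mol barrier at ωB97M-V/def2-TZVP//B3LYP-D3(BJ)/def2-SVP in the gas phase, in free energy (harmonic, 1 atm), above the reactant at its lowest located minimum. The blind forecast of 28.0 kcal/mol for the barrier in free energy (harmonic, 1 atm) above the reactant at its lowest located minimum at ωB97M-V/def2-TZVP//B3LYP-D3(BJ)/def2-SVP in the gas phase proved 5.0 kcal/mol too high.

For the step as a whole it gives a reaction energy of -10.8 kcal/mol at ωB97M-V/def2-TZVP//B3LYP-D3(BJ)/def2-SVP in the gas phase, in free energy (harmonic, 1 atm), between the separate, relaxed molecules of the two sides.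

Back at the saddle point, the optimised structure has a single imaginary frequency of 969i cm-1. Take the carbon-nitrogen bond next. The path takes it from a C6-N8 distance of 1.56 Å at the reactant end of the path to a C6-N8 distance of 2.11 Å at the transition state. The forecast of 2.05 Å for C6-N8 proved 0.06 Å too short, which counts as a hit.

Then comes the hydrogen. On its carbon side stand an H9-C9 distance of 1.10 Å at the reactant end of the path and an H9-C9 distance of 1.31 Å at the transition state. On its oxygen side stand an H9-O7 distance of 0.97 Å at the product end of the path and an H9-O7 distance of 1.29 Å at the transition state. The forecast of 1.25 Å for H9-O7 proved 0.04 Å too short, which counts as a hit.

The four atoms H9, C9, C6 and N8 span an angle H9-C9-C6-N8 of -1° at the transition state. What does the imaginary mode move? H9-O7 makes up 53% of the stretching of the three forming and breaking bonds in the imaginary mode, while H9-C9 makes up 46% of the stretching of the three forming and breaking bonds in the imaginary mode. C6-N8 makes up 1% of the stretching of the three forming and breaking bonds in the imaginary mode.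

Now for the electrons. The charges are IAO charges and the bond orders are of Wiberg's kind, in the IAO basis, at B3LYP-D3(BJ)/def2-SVP. On the oxygen, the path has O7 with a charge of -0.71 e at the reactant end of the path and O7 with a charge of -0.50 e at the transition state. On the nitrogen, it has N8 with a charge of 0.27 e at the reactant end of the path and N8 with a charge of 0.11 e at the transition state.

How far have the bonds come at the saddle point? The computed values are H9-O7 with a bond order of 0.40, H9-C9 with a bond order of 0.49 and C6-N8 with a bond order of 0.39. Beside them stands C9-C6 with a bond order of 1.31. H9-O7 has covered 46% of the way to its product bond order, and H9-C9 has covered 47% of the way to its product bond order. H9-C9 and H9-O7 are about equally far along at the transition state. C6-N8 has covered 55% of the way to its product bond order at the transition state. The three forming and breaking bonds have made 49% of their change in bond order on average.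

The blind forecast that the transition state would be central holds: this is a central transition state.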